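`C[CH:1]([N:8]=[C:2]=O)[NH:9]O`

Look at what flanks the reacting atoms: C1 carries a methyl group and one hydrogen, and its two nitrogens are N8 of an isocyanate group and N9 of a hydroxyamino group, in `C[CH:1]([N:8]=[C:2]=O)[NH:9]O>>C/[CH:1]=[N:8]/[C:2](=O)[NH:9]O`. In this step a carbon-nitrogen bond forms, a carbon-nitrogen bond breaks, a carbon-nitrogen single bond becomes a double bond and a carbon-nitrogen double bond becomes a single bond; the steps of its class, steps that start from one molecule, taken from a public data set and computed anew, all share this pattern of bonds between the same elements. In the steps of one class the same bonds change and the same ones share an atom; the members have at most 10 non-hydrogen atoms.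

What does each nitrogen bear? N8 has no hydrogen; it is double-bonded to C2, and C2 has a double-bonded oxygen as its other partner. N9 bears one hydrogen and a hydroxyl oxygen besides its bond to C1. Which bonds change? C1-N9 breaks and N9-C2 forms, and in the same step N8-C2 drops to a single bond while C1-N8 rises to a double bond. What do the reacting atoms make at the saddle point? C1, N8, C2 and N9 form a ring of four atoms there. What is new in the product? C1 is now the carbon of an imine, joined to N8 by the double bond, and C2 is a carbonyl carbon with N8 and N9 on it.

Electronic energies in the gas phase, barriers from the minimum at the reactant end of the path; both levels on geometries from B3LYP-D3(BJ)/def2-SVP. -0.1 kcal/mol: by so much this step's barrier moves from B3LYP/def2-SVP, 41.9 kcal/mol, to B3LYP-D3(BJ)/def2-SVP, 41.8 kcal/mol. The class's own record, 116 steps computed alike: a median move of -0.7 kcal/mol, eight of ten from -2.3 kcal/mol to 0.0 kcal/mol: this step lies inside that span. The class moves by -0.7 kcal/mol in the median, by less than its allowance; on a single step the median may help or not; the barrier at B3LYP-D3(BJ)/def2-SVP of a next step computed alike is estimated by its barrier at B3LYP/def2-SVP with the class's median added, give or take 1.6 kcal/mol: the sum lay that near in eight of ten or more of the steps counted. This step's own barriers, 41.9 kcal/mol at B3LYP/def2-SVP and 41.8 kcal/mol at B3LYP-D3(BJ)/def2-SVP, differ by 0.1 kcal/mol; the class's median added gives a sum of 41.2 kcal/mol, 0.6 kcal/mol away: within the allowance; on this step the median added makes the miss larger, not smaller. This step belongs to the 116 steps counted.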